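Question: how high is the barrier of this addition at each of three levels of theory, and what is its reaction energy at each?

Answer: the step as drawn is `CC(=O)/[CH:1]=[S+:6]/[O-:2].CS[CH:3]=[CH2:9]>>CS[C@H:3]1[C@@H:1](C(C)=O)[S:6][O:2][CH2:9]1`. On the left, C1 carries a hydrogen and an acetyl group and is double-bonded to S6, which bears O2; S6 has the formal positive charge and O2 the formal negative one. In the alkene, C3 carries the methylthio group and C9 is a methylene end. Two bonds form: C1-C3 joins the carbon with the acetyl group to the carbon with the methylthio group, and O2-C9 joins the oxygen to the methylene end. C1-S6 and C3-C9 each drop to a single bond. The product holds a five-membered ring of C1, S6, O2, C9 and C3.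

As drawn, from left to right, this step is a 1,3-dipolar cycloaddition of a sulfine (a thiocarbonyl oxide) to an alkene. This sulfine has two forms, and this step starts from the one with the larger group on carbon across from the oxygen; its barrier and reaction energy count from that form alone.

The saddle point and the minima on both sides were optimised at B3LYP-D3(BJ)/def2-SVP in gas phase. At the saddle point the reacting atoms form a ring of five atoms, and its shape is endo, with the carbonyl of the acetyl group s-trans to the C1-S6 double bond. Single points at M06-2X/6-31G(d) and at PBE0-D3(BJ)/def2-TZVP were then taken on these structures. What does going to each of these two levels do to the barrier, and how high does the barrier stand at each?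

The level is B3LYP-D3(BJ)/def2-SVP in the gas phase, the energies are given in electronic energy and a barrier is counted from the separated molecules, unless something else is named. The first shift to ask about is the one to M06-2X/6-31G(d). From B3LYP-D3(BJ)/def2-SVP to M06-2X/6-31G(d)//B3LYP-D3(BJ)/def2-SVP the barrier, counted from the separated molecules, rises by 4.9 kcal/mol; both barriers are in electronic energy in the gas phase. The next shift to ask about is the one to PBE0-D3(BJ)/def2-TZVP. From B3LYP-D3(BJ)/def2-SVP to PBE0-D3(BJ)/def2-TZVP//B3LYP-D3(BJ)/def2-SVP the barrier, counted from the separated molecules, rises by 7.5 kcal/mol; both barriers are in electronic energy in the gas phase. As for the barriers themselves, the barrier in electronic energy above the separated molecules in the gas phase, always with the saddle point and the minima on both sides as optimised at B3LYP-D3(BJ)/def2-SVP, comes to 6.7 kcal/mol at B3LYP-D3(BJ)/def2-SVP, 11.6 kcal/mol at M06-2X/6-31G(d) and 14.2 kcal/mol at PBE0-D3(BJ)/def2-TZVP.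

Now the reaction energies. The step comes with a -43.0 kcal/mol reaction energy at B3LYP-D3(BJ)/def2-SVP in the gas phase, in electronic energy, between the separate, relaxed molecules of the two sides. Beside it stands a -50.5 kcal/mol reaction energy at M06-2X/6-31G(d)//B3LYP-D3(BJ)/def2-SVP in the gas phase, in electronic energy, between the separate, relaxed molecules of the two sides. The third value is a -34.2 kcal/mol reaction energy at PBE0-D3(BJ)/def2-TZVP//B3LYP-D3(BJ)/def2-SVP in the gas phase, in electronic energy, between the separate, relaxed molecules of the two sides.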